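`C=C/[CH:9]=[N+:7](/C)[O-:8].C1[CH:2]=[CH:6]1>>C=C[C@H:9]1[N:7](C)[O:8][C@H:6]2C[C@@H:2]12`

`C/[N+:7]([O-:8])=[CH:9]/C1CC1.C1[CH:2]=[CH:6]1>>C[N:7]1[O:8][C@H:6]2C[C@H:2]2[C@H:9]1C1CC1`

The two reactions drawn here belong to one class: read from left to right, each is a 1,3-dipolar cycloaddition of a nitrone to an alkene.

One group on C9 is all that separates the two drawings: the vinyl member has a vinyl group there, and the cyclopropyl member has a cyclopropyl group, joined through one of its ring carbons. Everything else is common to both. Each nitrone has a chain of three atoms, C9, N7 and O8, with a double bond between C9 and N7, a positive charge on N7 and a negative charge on O8. N7 also carries a methyl group, and C9 carries a hydrogen. The alkene partner in both is cyclopropene, a three-membered ring whose double bond is C2-C6, with a methylene carbon as its third ring atom. Two bonds form: C9-C2 and O8-C6. No bond breaks in the drawing, while C9-N7 drops to a single bond and C2-C6 drops to a single bond. The changed group sits directly on C9, one of the atoms that gains a bond. Each product is neutral, with a five-membered ring of C9, N7, O8, C6 and C2 fused to the three-membered ring through the shared C2-C6 bond. N7 keeps its methyl group, and C9 keeps the vinyl group in the vinyl member's product and the cyclopropyl group in the cyclopropyl member's.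

The level and the medium stay the same throughout: B3LYP-D3(BJ)/def2-SVP, in the gas phase; a gap is called only where it is larger than 1.0 kcal/mol; both kinds of energy are computed on one set of geometries, optimised at B3LYP-D3(BJ)/def2-SVP, with the harmonic frequencies from there; both members' barriers are counted from the separated molecules; zero-point-corrected means that the zero-point energy of the harmonic vibrations is added to the electronic energy.

The barriers in electronic energy are 5.4 kcal/mol for the vinyl member and 3.4 kcal/mol for the cyclopropyl member; between the two lies a gap of 2.0 kcal/mol, the cyclopropyl member being the lower.

In the zero-point-corrected energy the calculation gives 6.7 kcal/mol for the vinyl member and 4.8 kcal/mol for the cyclopropyl member: the cyclopropyl member has the lower barrier, by 1.9 kcal/mol.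

The barriers move by +1.3 kcal/mol for the vinyl member and by +1.4 kcal/mol for the cyclopropyl member between electronic energy and the zero-point-corrected energy; with its sign, as the cyclopropyl member's barrier less the vinyl member's, the gap reads -2.0 kcal/mol and then -1.9 kcal/mol: a move of 0.1 kcal/mol.

With 211 pairs of 286 reactions of this class counted, a single barrier moves by a median of 1.6 kcal/mol, the gap of a pair by a median of 0.2 kcal/mol, signs left aside; eight of ten gaps stay within 0.5 kcal/mol; 136 of the pairs have a gap that is called in electronic energy: in the zero-point-corrected energy the order is kept in 127 of these, turned round in none and too close to call in 9; this pair is one of those counted.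

Should a further pair of this class come up, the gap in the zero-point-corrected energy is estimated as the gap in electronic energy, plus or minus 0.5 kcal/mol in eight cases of ten; a single barrier is another matter: its median move, 1.6 kcal/mol, is at least twice the gap's, 0.2 kcal/mol; how true the harmonic treatment is lies outside these numbers.

The gap of this pair moves by 0.1 kcal/mol, which lies within the 0.5 kcal/mol that covers eight cases of ten; the order of the two holds, with the cyclopropyl member the lower in electronic energy as in the zero-point-corrected energy.

How often such an estimate holds was counted on some computed cases of the class; for further cases it may hold less often.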